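Which bonds have to be made, and which broken, in `Clc1ccccc1[C:4]#[N+:1][S-:5].CC(C)(C)[C:2]#[CH:6]>>CC(C)(C)[c:2]1[s:5][n:1][c:4](-c2ccccc2Cl)[cH:6]1`?

As drawn, from left to right, this step is a 1,3-dipolar cycloaddition of a nitrile sulfide to an alkyne.

Two bonds form, C4-C6 and S5-C2, and no bond breaks outright. C4-N1 and C6-C2 both stay in place. Each is drawn as a triple bond on the left and as a bond of the new ring on the right, and each goes down in order.

What are the two molecules that meet? The nitrile sulfide is `[S-:5][N+:1]#[C:4]c1ccccc1Cl`. Its reacting chain runs C4, N1, S5: C4 is joined to N1 by a triple bond, N1 carries a formal positive charge, and S5 is a terminal sulfur with a formal negative charge. The alkyne is `[CH:6]#[C:2]C(C)(C)C`, with its triple bond between C2 and C6. The new bonds go to the two ends of the chain, C4 and S5, and to the two alkyne carbons.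

Which end of the chain meets which end of the alkyne? As drawn, C4 is joined to C6, the alkyne carbon that bears a hydrogen. S5 is joined to C2, the alkyne carbon that bears the substituent.

What does each reacting atom bear? C4 carries a benzene ring, with a chlorine atom on the ring carbon next to the one bonded to C4. C2 carries a tert-butyl group, a carbon with three methyl groups on it. C6 carries its one hydrogen. N1 and S5 carry no substituent at all.

What stands at the end of the step? The product holds a new five-membered ring. Its members, in order round the ring, are C2, S5, N1, C4 and C6. The tert-butyl group stays on C2, beside S5. The chlorine-bearing benzene ring stays on C4, beside N1. The hydrogen stays on C6, which lies between C2 and C4.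

How far a bond has come means the share that it has made of its change in Wiberg bond order between the path's two ends; energies are electronic, at B3LYP-D3(BJ)/def2-SVP, in the gas phase, counted from the complex of the two partners. The barrier comes to 15.1 kcal/mol, the reaction energy to -69.0 kcal/mol. The saddle point has C4-C6 at 2.24 Å (bond order 0.25) and S5-C2 at 2.90 Å (bond order 0.19).

There the two forming bonds have come 18% of their way on the mean; in its class, 205 steps computed alike, the median is 18% and eight of ten lie between 16% and 20%: this step lies inside that span. Cut in two at their median reaction energy, -75.4 kcal/mol, these steps part so: the more downhill half has its saddle points at a median of 17%, the other half at 19%: in this class the bonds have come less far at the saddle points of the more downhill steps; this step is of the less downhill half. Three classes computed alike, in the order of their median reaction energies, each with that median and with the median of how far the bonds have come at its saddle points: this step's class, 205 steps: -75.4 kcal/mol, 18%; a propargyl Claisen-type [3,3]-sigmatropic rearrangement to an allene, 120 steps: -24.9 kcal/mol, 38%; a 1,5-shift of an acyl group between the two oxygens of an enol ester of a 1,3-dicarbonyl compound, 73 steps: +0.3 kcal/mol, 50%. A next step of this step's class has 2 points to allow for around the class's median: eight of ten or more of its steps keep within that; less far the more downhill that next step is. On the same geometries the more reliable ωB97M-V/def2-TZVP gives this step a reaction energy of -78.3 kcal/mol. At ωB97M-V/def2-TZVP the median reaction energy for this step's class would be about -83 kcal/mol in place of -75.4 kcal/mol.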